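`CN(C)C(=O)[C:6]1([Se@:3](C)=[O:9])CC[CH2:4]1`

A: Start with the drawing. C6 sits in a four-membered ring and carries the dimethylamide group and Se3, which bears a methyl group and O9. Its ring neighbour C4 carries H4. The step as drawn: `CN(C)C(=O)[C:6]1([Se@:3](C)=[O:9])CC[CH2:4]1>>CN(C)C(=O)[C:6]1=[CH:4]CC1.C[Se:3][OH:9]`

B: Which bonds change?

A: The H4-O9 bond forms. The H4-C4 bond breaks, and the C6-Se3 bond breaks. C4-C6 rises to a double bond, and Se3-O9 drops to a single bond. At the transition state the reacting atoms form a ring of five atoms, and the amide carbonyl group is s-cis to the forming C4-C6 double bond.

A: As drawn, from left to right, this step is a selenoxide syn elimination.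

B: What did a blind forecaster make of these structures?

A: The forecaster reasoned that no charges would have to be separated. The forecaster thought that the weak C6-Se3 bond at quaternary C6 should stretch cheaply. The forecaster judged that the four-membered ring should offer the syn arrangement at small torsional cost. It concluded that the barrier should be easy to cross.

B: And the overall energy change?

A: The forecaster argued that the new oxygen-hydrogen bond and the conjugation with the amide carbonyl should pay out, and that the product ring should take part of that back. It expected the reaction to be mildly downhill.

B: Now the calculation. How high is the saddle point?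

A: Unless something else is named, barriers are counted from the reactant at its lowest located minimum and given in electronic energy, in the gas phase, at ωB97M-V/def2-TZVP//B3LYP-D3(BJ)/def2-SVP. On that footing the calculation gives a 27.3 kcal/mol barrier at ωB97M-V/def2-TZVP//B3LYP-D3(BJ)/def2-SVP in the gas phase, in electronic energy, above the reactant at its lowest located minimum.

A: The blind forecast of 21.0 kcal/mol for the barrier in electronic energy above the reactant at its lowest located minimum at ωB97M-V/def2-TZVP//B3LYP-D3(BJ)/def2-SVP in the gas phase turned out 6.3 kcal/mol too low.

B: What comes with zero-point energy?

A: Zero-point energy is the vibrational energy that a molecule keeps even at absolute zero. Adding it gives a 23.7 kcal/mol barrier at ωB97M-V/def2-TZVP//B3LYP-D3(BJ)/def2-SVP in the gas phase, in electronic energy with zero-point energy, above the reactant at its lowest located minimum.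

B: Enthalpy?

A: Here the saddle point stands at a 23.5 kcal/mol barrier at ωB97M-V/def2-TZVP//B3LYP-D3(BJ)/def2-SVP in the gas phase, in enthalpy, above the reactant at its lowest located minimum.

B: And free energy?

A: The harmonic treatment gives a 23.9 kcal/mol barrier at ωB97M-V/def2-TZVP//B3LYP-D3(BJ)/def2-SVP in the gas phase, in free energy (harmonic, 1 atm), above the reactant at its lowest located minimum. Handling the low modes by Grimme's scheme gives a 23.8 kcal/mol barrier at ωB97M-V/def2-TZVP//B3LYP-D3(BJ)/def2-SVP in the gas phase, in free energy (low modes after Grimme, 1 atm), above the reactant at its lowest located minimum.

B: What about the standard state?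

A: Harmonic again, the step has a 23.9 kcal/mol barrier at ωB97M-V/def2-TZVP//B3LYP-D3(BJ)/def2-SVP in the gas phase, in free energy (harmonic, 1 M), above the reactant at its lowest located minimum. With Grimme's low modes it has a 23.8 kcal/mol barrier at ωB97M-V/def2-TZVP//B3LYP-D3(BJ)/def2-SVP in the gas phase, in free energy (low modes after Grimme, 1 M), above the reactant at its lowest located minimum.

B: Where does the step lead?

A: The path shows a -3.2 kcal/mol reaction energy at B3LYP-D3(BJ)/def2-SVP in the gas phase, in electronic energy, between the minima at the two ends of the path. The step has a -0.6 kcal/mol reaction energy at ωB97M-V/def2-TZVP//B3LYP-D3(BJ)/def2-SVP in the gas phase, in electronic energy, between the minima at the two ends of the path. The two sides show an 8.0 kcal/mol reaction energy at ωB97M-V/def2-TZVP//B3LYP-D3(BJ)/def2-SVP in the gas phase, in electronic energy, between the separate, relaxed molecules of the two sides.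

A: The blind forecast of -6.0 kcal/mol for the reaction energy in electronic energy between the separate, relaxed molecules of the two sides at ωB97M-V/def2-TZVP//B3LYP-D3(BJ)/def2-SVP in the gas phase turned out 14.0 kcal/mol too low.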